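`N#C[C@H:4]([CH2:6]C(F)(F)F)[O:8][CH:7]=[O:1]>>N#C/[CH:4]=[CH:6]\C(F)(F)F.[O:8]=[CH:7][OH:1]`

`C[CH2:6][C@H:4](C#N)[O:8][CH:7]=[O:1]>>C/[CH:6]=[CH:4]\C#N.[O:8]=[CH:7][OH:1]`

Each of the two reactions drawn here, read from left to right, is an ester pyrolysis (syn elimination of an acid from a carboxylic or carbonic ester).

What stays the same in both reactions is the reacting core, in the trifluoromethyl member and the methyl member alike. Each molecule is a formate ester. C4 carries the cyano group, one hydrogen and the ester oxygen O8; O8 is joined to the formyl carbon C7, and C7 carries the carbonyl oxygen O1. Next to C4 stands C6, a methylene carbon that holds H6. In both reactions H6-O1 forms, H6-C6 breaks and C4-O8 breaks. C6-C4 rises to a double bond, O8-C7 rises to a double bond and C7-O1 drops to a single bond. The reacting atoms O1, C7, O8, C4, C6 and H6 form a ring of six atoms at the transition state.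

The one group that is changed sits on C6: a trifluoromethyl group in the trifluoromethyl member, a methyl group in the methyl member. C6 is the atom that H6 leaves, and the changed group is bonded directly to it. Each reaction gives two products: formic acid, with O8 as its carbonyl oxygen and the former H6 on O1, and an alkene with the cyano group on C4 and the changed group on C6, drawn on the same side of the double bond.

The numbers compared are electronic energies in the gas phase; a gap is called only where it is larger than 1.0 kcal/mol; the zero of both barriers is the reactant at its lowest located minimum; both levels use one set of geometries, optimised at B3LYP-D3(BJ)/def2-SVP. At B3LYP-D3(BJ)/def2-SVP the barrier is 47.6 kcal/mol for the trifluoromethyl member and 48.0 kcal/mol for the methyl member; with 0.4 kcal/mol between the two, the barriers are too close to call. For the trifluoromethyl member the barrier at ωB97M-V/def2-TZVP is 52.8 kcal/mol, for the methyl member it is 54.4 kcal/mol: the trifluoromethyl member has the lower barrier, by 1.6 kcal/mol. Between B3LYP-D3(BJ)/def2-SVP and ωB97M-V/def2-TZVP the two barriers move by +5.2 kcal/mol (the trifluoromethyl member) and +6.4 kcal/mol (the methyl member); with its sign, as the methyl member's barrier less the trifluoromethyl member's, the gap reads +0.4 kcal/mol and then +1.6 kcal/mol: a move of 1.2 kcal/mol. For the 202 pairs counted in this class, which 216 reactions make up, barriers move by 5.0 kcal/mol in the median, gaps by 0.6 kcal/mol, each taken without its sign; in eight of ten pairs the gap moves by 1.2 kcal/mol at most; taken over the 144 pairs whose gap is called at B3LYP-D3(BJ)/def2-SVP: the same order at ωB97M-V/def2-TZVP in 130, the other order in none, too close to call in 14; this pair is among those counted. For a further pair of this class, what the gap is at B3LYP-D3(BJ)/def2-SVP serves as the estimate at ωB97M-V/def2-TZVP, and eight of ten stay within 1.2 kcal/mol of that; against a gap's 0.6 kcal/mol, a barrier's own median move is 5.0 kcal/mol: twice as much or more; the 1.2 kcal/mol comes from the spread of the gaps' moves and says nothing of the error of either level. With 1.2 kcal/mol, the move of this pair's gap lies within the allowance of 1.2 kcal/mol; at B3LYP-D3(BJ)/def2-SVP the two are too close to call; at ωB97M-V/def2-TZVP the trifluoromethyl member has the lower barrier.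

How often such an estimate holds was counted on some computed cases of the class; for further cases it may hold less often.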